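Which bonds have to be made and broken in `Fc1ccc([N:5]=[N+:9]=[N-:7])cc1.C[C:8]#[C:4]CO>>C[c:8]1[n:5](-c2ccc(F)cc2)[n:9][n:7][c:4]1CO`, and what sits at the atoms that react?

The step drawn here, read from left to right, is a 1,3-dipolar cycloaddition of an azide to an alkyne.

Take the new bonds to begin with: two form, N5-C8 and N7-C4. Nothing in the drawing breaks. Three other bonds stay between the same atoms and change their drawn order: N5-N9, N9-N7 and C8-C4.

Now look at each molecule in turn. The one on the left is an aryl azide, and its chain of three nitrogens runs N5, N9, N7. N5 is bonded to a benzene ring and carries no formal charge. N9, in the middle, carries the formal plus charge, and N7, at the free end, carries the formal minus charge. N5-N9 and N9-N7 are both drawn as double bonds. On the benzene ring, a fluorine stands on the carbon opposite the one that bears N5.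

The molecule on the right is a neutral alkyne, with C8-C4 as its triple bond. C8 bears a methyl group. C4 bears a methylene group, and that methylene group carries a hydroxyl group.

The pairing as drawn joins the nitrogen that bears the aryl ring to the carbon that bears the methyl group, and the free end of the azide to the carbon that bears the hydroxymethyl group. At the saddle point, the reacting atoms N5, N9, N7, C4 and C8 form a ring of five atoms.

What is new in the product is a five-membered triazole ring, closed by N5-C8 and N7-C4. C8-C4 is now a ring bond, and the formal charges on N9 and N7 are gone.

Counted from the separated molecules: electronic energies, gas phase, geometries from B3LYP-D3(BJ)/def2-SVP throughout.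

Between M06-2X/def2-TZVP and ωB97M-V/def2-TZVP this step's barrier moves by -2.8 kcal/mol: from 22.0 kcal/mol to 19.2 kcal/mol.

Eight of ten of the 125 steps of its class computed alike show a move between -3.2 kcal/mol and -2.3 kcal/mol, with a median of -2.7 kcal/mol: this step lies inside that span.

For a next step of this class computed alike: add the class's median to the barrier at M06-2X/def2-TZVP and allow for 0.5 kcal/mol: so near the sum came to the barrier at ωB97M-V/def2-TZVP in eight of ten or more of these steps.

Held against this step: the sum, 19.3 kcal/mol, lies 0.1 kcal/mol from the barrier at ωB97M-V/def2-TZVP, 19.2 kcal/mol: inside the allowance.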